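`Cl/[CH:8]=[CH:4]/[CH:6]=[CH2:3].C[N:5]=[O:1]>>C[N:5]1[CH2:3][CH:6]=[CH:4][C@@H:8](Cl)[O:1]1`

`[CH2:3]=[CH:6][CH:4]=[CH2:8].C[N:5]=[O:1]>>C[N:5]1[CH2:3][CH:6]=[CH:4][CH2:8][O:1]1`

One class holds both reactions shown: taken from left to right as drawn, either one is a hetero-Diels-Alder reaction of a diene with a heterodienophile.

One group changes between the two structures: the chloro member has a chlorine atom on C8, and the hydrogen member has a hydrogen atom in that place. The left-hand side of each reaction holds two separate molecules: an open-chain diene with the carbon sequence C3, C6, C4, C8, and a molecule with a methyl group on N5 and a double bond N5-O1. The right-hand side holds one molecule, a six-membered ring of N5, C3, C6, C4, C8 and O1. This ring has two new bonds, C3-N5 and C8-O1. C3-C6 and C4-C8 each drop to a single bond, C6-C4 rises to a double bond, and N5-O1 drops to a single bond. The changed group stands directly on C8, an atom whose bonds change: at the end of the diene on the left-hand side, and on the ring carbon bonded to O1 on the right-hand side.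

Which member has the lower, that is the more negative, reaction energy is said only for differences above 1.0 kcal/mol; both reaction energies are defined alike: the difference between the separate, relaxed molecules of the two sides, with the left-hand side subtracted; in the solvent model no structure is relaxed again: reactants and products stand as optimised in the gas phase; the level B3LYP-D3(BJ)/def2-SVP and electronic energy are common to the four reaction energies.

For the reaction energy in the gas phase the calculation returns -37.1 kcal/mol for the chloro member and -36.1 kcal/mol for the hydrogen member; neither is named as the lower, since 1.0 kcal/mol is too close to call.

In a conductor-like polarizable continuum model of acetonitrile the chloro member shows a reaction energy of -36.7 kcal/mol, the hydrogen member one of -34.7 kcal/mol: a difference of 2.0 kcal/mol, and the chloro member lies lower.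

On paper, the hydrogen member's reaction forwards and the chloro member's backwards add up to an exchange, whose energy is the hydrogen member's reaction energy less the chloro member's.

The step from the gas phase to the conductor-like model of acetonitrile changes the reaction energy of the chloro member by +0.4 kcal/mol and that of the hydrogen member by +1.4 kcal/mol; that takes the difference from +1.0 kcal/mol to +2.0 kcal/mol: a change of 1.0 kcal/mol.

For 479 pairs from 470 reactions of the class, signs aside, the median is 2.1 kcal/mol for a reaction energy's shift and 0.6 kcal/mol for a difference's change, and 1.3 kcal/mol bounds the change in eight pairs out of ten; a lower member can be named in the gas phase in 337 pairs: in the conductor-like model of acetonitrile the same member is lower in 318, the other in 1, and the call is too close in 18; this pair was itself counted.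

Given a further pair from this class, no correction is applied: the difference in the gas phase is taken over in the conductor-like model of acetonitrile, and eight times out of ten that misses by 1.3 kcal/mol or less; in 318 of the 337 ranked pairs the lower member stays the same; the 0.6 kcal/mol of a difference compares with 2.1 kcal/mol for a reaction energy on its own: at least double; the counts compare one setting with the other and give no verdict on the continuum model.

This pair: a change of 1.0 kcal/mol in the difference, within the 1.3 kcal/mol that covers eight pairs in ten; and a ranking is possible in the conductor-like model of acetonitrile (the chloro member lower) but not in the gas phase.

How often such an estimate holds was counted on some computed cases of the class; for further cases it may hold less often.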